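`COC[N:3]=[N+:6]=[N-:5].CN(C)[CH:8]=[CH2:9]`

Student: When these two molecules join into a ring, what happens to each bond along the way, and how high is the hill?

Tutor: Begin with the bonds. Two of them are new: N3-C8 forms and N5-C9 forms. The partners are `COC[N:3]=[N+:6]=[N-:5]` and `CN(C)[CH:8]=[CH2:9]`, and the product is `COC[N:3]1[N:6]=[N:5][CH2:9][C@@H:8]1N(C)C`. In the azide, N3 carries the methoxymethyl group, N6 is the central nitrogen with the formal positive charge, and N5 is the terminal nitrogen with the formal negative charge. In the other partner, C8 carries the dimethylamino group and C9 is the methylene end. With both new bonds closed, N3, N6, N5, C9 and C8 make up a ring of five atoms in the product. Inside that ring, C8-C9 drops to a single bond and N3-N6 drops to a single bond, while N6 and N5 are still drawn with a double bond between them.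

That leaves three questions. Where do the atoms stand at the two ends of the path? Do the two new bonds change together or one after the other? How high is the barrier, and where on the path does it lie?

Two conventions come first. On energies, barriers are counted from the complex of the two partners; unless something else is named they are given in electronic energy, in the gas phase, at B3LYP-D3(BJ)/def2-SVP. On bonding, by bond order is meant the Wiberg bond order in the IAO basis, by charge the IAO charge.

Now to the reactant end of the path, with an eye on the two gaps that have to close, the one between N3 and C8 and the one between N5 and C9. In the calculation, 1% into the stretch of the path in which the bonds change, the electronic energy at B3LYP-D3(BJ)/def2-SVP in the gas phase stands at 5.8 kcal/mol above the complex of the two partners; N3-C8 is 2.73 Å long (bond order 0.04), N5-C9 is 2.57 Å long (0.08).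

Keep those two pairs of values in mind and ask about the top of the hill next. How high is it? The computed path has an 11.8 kcal/mol barrier in electronic energy above the complex of the two partners at B3LYP-D3(BJ)/def2-SVP in the gas phase. On the same geometries, a second treatment of the energy yields a 17.4 kcal/mol barrier in electronic energy above the complex of the two partners at ωB97M-V/def2-TZVP//B3LYP-D3(BJ)/def2-SVP in the gas phase. As for the place of that summit, the transition state comes at 35% of the stretch of the path in which the bonds change.

Go on to the product end and look at the same two contacts again, now as edges of the ring. There, 99% into the stretch of the path in which the bonds change, the electronic energy at B3LYP-D3(BJ)/def2-SVP in the gas phase stands at 13.5 kcal/mol below the complex of the two partners; N3-C8 is 1.62 Å long (bond order 0.82), N5-C9 is 1.48 Å long (0.99).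

One question is still open. Do the two ring-closing bonds keep pace with each other? Followed over its whole length, along the path N3-C8 lags behind N5-C9.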